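`CN(C)[C:9](=[CH2:4])[O:5][CH2:8]/[CH:1]=[CH:7]/C1CC1`

Notes to self on what the barrier of this rearrangement means. Bonds to track: C4-C7 forms and O5-C8 breaks, and that is the whole count of sigma bonds made and lost. The drawn structures also shift the pi bonds around. C9-O5 rises to a double bond, giving the amide carbonyl of the product. C8-C1 rises to a double bond, giving the terminal vinyl group. C4-C9 drops to a single bond, and C1-C7 drops to a single bond.

Starting material is `CN(C)[C:9](=[CH2:4])[O:5][CH2:8]/[CH:1]=[CH:7]/C1CC1`: C9 carries the dimethylamino group, the methylene C4 and the oxygen O5, and O5 is tied through C8 to the alkene C1, C7. C7 bears the cyclopropyl ring. Product is `CN(C)[C:9]([CH2:4][C@H:7](C1CC1)[CH:1]=[CH2:8])=[O:5]`, in which C7 has become a stereocentre holding the cyclopropyl ring, the vinyl group and the C4 methylene. The chain C4, C9, O5, C8, C1, C7 closes on itself at the saddle point, so the reacting atoms form a ring of six atoms, and the optimised shape is a chair.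

Questions to keep apart. How high is the climb from the reactant to this one saddle point? Which number do I mean when I write the barrier in my notebook? How much does it move when only the level changes, on fixed geometries? How much does a continuum solvent do?

Convention before any number: what follows is electronic energy at ωB97M-V/def2-TZVP on geometries from B3LYP-D3(BJ)/def2-SVP in the gas phase wherever nothing else is named, with each barrier counted from the reactant at its lowest located minimum. For this chair the calculation gives a barrier in electronic energy above the reactant at its lowest located minimum at ωB97M-V/def2-TZVP//B3LYP-D3(BJ)/def2-SVP in the gas phase that comes to 25.3 kcal/mol.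

Now the same geometries at every level I have: on the geometries optimised at B3LYP-D3(BJ)/def2-SVP, the saddle point's and those of the minima on both sides, the barrier in electronic energy above the reactant at its lowest located minimum in the gas phase comes to 19.7 kcal/mol at B3LYP-D3(BJ)/def2-SVP, 17.9 kcal/mol at B3LYP-D3(BJ)/6-31G(d), 19.2 kcal/mol at B3LYP-D3(BJ)/def2-TZVP, 26.4 kcal/mol at M06-2X/def2-TZVP and 25.3 kcal/mol at ωB97M-V/def2-TZVP. All of these belong to one and the same saddle point, which is the thing to remember when quoting.

Next, each shift taken against the level of the geometry itself. With the other double-zeta basis, going from B3LYP-D3(BJ)/def2-SVP to B3LYP-D3(BJ)/6-31G(d)//B3LYP-D3(BJ)/def2-SVP, in electronic energy in the gas phase, lowers the barrier, counted from the reactant at its lowest located minimum, by 1.8 kcal/mol. Keeping the functional and enlarging the basis, going from B3LYP-D3(BJ)/def2-SVP to B3LYP-D3(BJ)/def2-TZVP//B3LYP-D3(BJ)/def2-SVP, in electronic energy in the gas phase, moves the barrier, counted from the reactant at its lowest located minimum, by 0.5 kcal/mol, which counts as about the same. Changing the functional, going from B3LYP-D3(BJ)/def2-SVP to M06-2X/def2-TZVP//B3LYP-D3(BJ)/def2-SVP, in electronic energy in the gas phase, raises the barrier, counted from the reactant at its lowest located minimum, by 6.7 kcal/mol.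

Solvent comes at the end, two solvents in two models each. For toluene, going from the gas phase to a conductor-like polarizable continuum model of toluene at B3LYP-D3(BJ)/def2-SVP, in electronic energy, moves the barrier, counted from the reactant at its lowest located minimum, by 0.4 kcal/mol, which counts as about the same, and going from the gas phase to the SMD (solvation model based on density) continuum model of toluene at B3LYP-D3(BJ)/def2-SVP, in electronic energy, moves the barrier, counted from the reactant at its lowest located minimum, by 0.2 kcal/mol, which counts as about the same. For acetonitrile, going from the gas phase to a conductor-like polarizable continuum model of acetonitrile at B3LYP-D3(BJ)/def2-SVP, in electronic energy, moves the barrier, counted from the reactant at its lowest located minimum, by 0.8 kcal/mol, which counts as about the same, and going from the gas phase to the SMD (solvation model based on density) continuum model of acetonitrile at B3LYP-D3(BJ)/def2-SVP, in electronic energy, moves the barrier, counted from the reactant at its lowest located minimum, by 0.1 kcal/mol, which counts as about the same.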